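Begin with what the drawing shows. In `C[C:2](=O)[N:4](C)[O:3][CH2:5]C` the nitrogen N4 carries three groups: a methyl group, the acetyl carbon C2, and the oxygen O3. O3 in turn holds the methylene carbon C5 of an ethyl group. In `C[C:2](=O)[N+:4](C)([O-:3])[CH2:5]C` the same ethyl group sits on N4, which now has four neighbours and a formal positive charge, while O3 keeps only its link to N4 and bears a formal negative charge. Reading one drawing against the other, C5-O3 breaks and C5-N4 forms. The ethyl carbon moves from one atom to the atom next door, and a neutral molecule turns into one with separated formal charges on adjacent atoms.

What has to be known before any energy can be trusted? From where it is counted, in which kind of energy, and on which geometries. On this point, barriers are counted from the minimum at the reactant end of the path; unless something else is named they are given in electronic energy, in the gas phase, at B3LYP-D3(BJ)/def2-SVP. The saddle point and the two minima beside it were optimised at B3LYP-D3(BJ)/def2-SVP, and every other level named below is a single point on those structures.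

How high is the barrier for this shift of C5, and how does the number read from one level to the next? As computed, with the saddle point and the minima on both sides kept as optimised at B3LYP-D3(BJ)/def2-SVP, the barrier in electronic energy above the minimum at the reactant end of the path in the gas phase comes to 77.8 kcal/mol at B3LYP-D3(BJ)/def2-SVP, 79.0 kcal/mol at B3LYP/def2-SVP, 78.8 kcal/mol at M06-2X/def2-TZVP and 76.3 kcal/mol at ωB97M-V/def2-TZVP.

What does the product cost against the reactant? The geometry's own level yields a 26.9 kcal/mol reaction energy in electronic energy between the minima at the two ends of the path at B3LYP-D3(BJ)/def2-SVP in the gas phase. Leaving out the dispersion term yields a 28.9 kcal/mol reaction energy in electronic energy between the minima at the two ends of the path at B3LYP/def2-SVP//B3LYP-D3(BJ)/def2-SVP in the gas phase. Next stands a 21.9 kcal/mol reaction energy in electronic energy between the minima at the two ends of the path at M06-2X/def2-TZVP//B3LYP-D3(BJ)/def2-SVP in the gas phase. The remaining level returns a 21.9 kcal/mol reaction energy in electronic energy between the minima at the two ends of the path at ωB97M-V/def2-TZVP//B3LYP-D3(BJ)/def2-SVP in the gas phase.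

A sceptic then asks what separates the first two barriers, whose levels differ only in one term. Here, at B3LYP-D3(BJ)/def2-SVP, in electronic energy, the D3(BJ) dispersion term lowers the barrier, counted from the minimum at the reactant end of the path, by 1.2 kcal/mol.

Which way, and by how much, does each of the two remaining levels stand from the geometry's own? For the first of them, set against B3LYP-D3(BJ)/def2-SVP, M06-2X/def2-TZVP//B3LYP-D3(BJ)/def2-SVP raises the barrier, counted from the minimum at the reactant end of the path, by 1.1 kcal/mol, both in electronic energy in the gas phase. For the second, set against B3LYP-D3(BJ)/def2-SVP, ωB97M-V/def2-TZVP//B3LYP-D3(BJ)/def2-SVP lowers the barrier, counted from the minimum at the reactant end of the path, by 1.5 kcal/mol, both in electronic energy in the gas phase.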